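Each of the two molecules carries a fluorinated group on a reacting atom. In `Fc1cc(F)cc([C:8]#[N+:9][S-:7])c1`, C8 bears a phenyl ring with two fluorine atoms, each meta to the ring carbon bonded to C8. C8 is joined by a triple bond to N9, which carries a formal positive charge, and N9 is bonded to S7, which carries a formal negative charge and has no further substituent. The reacting ends of this three-atom chain are therefore C8 and S7. The partner, `FC(F)(F)[C:6]#[CH:1]`, is a terminal alkyne: C6 bears the trifluoromethyl group and C1 bears one hydrogen atom.

The reaction as drawn is `Fc1cc(F)cc([C:8]#[N+:9][S-:7])c1.FC(F)(F)[C:6]#[CH:1]>>Fc1cc(F)cc(-[c:8]2[n:9][s:7][cH:1][c:6]2C(F)(F)F)c1`. Two bonds form in it: C8-C6 joins the aryl-bearing carbon to the carbon with the trifluoromethyl group, and S7-C1 joins the sulfur to the carbon with the hydrogen atom. No bond breaks as drawn. C8-N9 and C6-C1 each cease to be triple bonds and stand in the product as ring bonds, with their atoms still joined.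

The product, `Fc1cc(F)cc(-[c:8]2[n:9][s:7][cH:1][c:6]2C(F)(F)F)c1`, contains a five-membered ring, an isothiazole, in which nitrogen and sulfur are neighbours. Around this ring the atoms run C8, N9, S7, C1, C6 and back to C8. The difluorophenyl ring stays on C8, which now stands between N9 and C6. The trifluoromethyl group stays on C6, between C8 and C1. The hydrogen atom stays on C1, next to S7. The formal charges on N9 and S7 are absent from the drawn product.

As drawn, this reaction is a 1,3-dipolar cycloaddition of a nitrile sulfide to an alkyne; a card of that class is counted over 59 such reactions that we have computed ourselves, each with a path that joins its two ends; all of them vary in the group on the nitrile sulfide's carbon and in the group on the triple bond. Energies are electronic energies at ωB97M-V/def2-TZVP//B3LYP-D3(BJ)/def2-SVP in the gas phase; a barrier counts from the separated molecules. On the card the middle eight tenths of the barriers run from 5.0 kcal/mol to 13.3 kcal/mol, around a median of 6.8 kcal/mol. How far such an estimate carries, the members show: left out in turn and given the median of the others, they are missed by 3.2 kcal/mol on the mean; for 37% of them the estimate lies within two kcal/mol. The card's estimate for this reaction, made without it, comes to 7.2 kcal/mol. Its calculated barrier is 6.6 kcal/mol. Against the card's middle eight tenths this barrier lies inside the span. The estimate is 0.6 kcal/mol too high; this miss is smaller than the card's mean error, 3.2 kcal/mol. At the saddle point, for C8-C6 eight of ten of the card's reactions have 2.31 Å to 2.45 Å, the card estimates 2.40 Å, and the calculation gives 2.42 Å; for S7-C1 eight of ten of the card's reactions have 2.55 Å to 2.75 Å, the card estimates 2.65 Å, and the calculation gives 2.62 Å. The saddle point is early, judged by how far the bond changes have come.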